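A: On both sides of this step sit the same indole with its bromine on the benzo ring, the same benzene ring on the indole nitrogen, and the same carbonyl hydrazide arm ending in a pyrazine ring.

B: Drawn out, it reads `c1c[cH:9][c:2](-[n:10]2[cH:7]cc3[c:1]2[cH:8]cc(Br)c3)[c:5](c1)[C:4](NNc1cnccn1)=O`. The moving part is N10-C2, which joins the indole nitrogen to the benzene ring. No bond forms or breaks: this is the passage of two linked aromatic rings through one plane.

A: What flanks that bond?

B: Next to the axis, C7 bears a hydrogen, C1 belongs to a fused ring, C9 bears a hydrogen and C5 bears an acyl carbon.

A: And how do the rings pass each other?

B: At the saddle point C1 faces C9 and C7 faces C5. A neural network potential named OrbMol v2 supplied structures and energies. A forecast came first, drawn from the picture and the motion alone.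

A: The forecaster saw H8 and H9 pressing together in the flat form, a modest contact eased by the wide outer angles of the five-membered ring, and judged H7 against the arm on C5 the harder one. This passage seemed the better of the pair, as it kept the intrusive benzo hydrogen away from the carbonyl arm. At the start, the forecaster reasoned, the arm forced a strong twist, while conjugation between the nitrogen and the benzene ring, and perhaps a weak contact between the arm and the indole face, held the rings short of a full right angle. On the way to the flat form the forecaster pictured the carbonyl arm turning out of the benzene plane to offer its flat face to H7, while the bonds at C5 and C2 bent apart. That relaxation, in the forecaster's view, kept the barrier well below those of doubly substituted systems. Some conjugation returned at the flat form, but the carbonyl lost its own link to the ring, and the forecaster settled on a moderate barrier.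

B: Gas-phase electronic energy is meant, measured from the starting minimum. The calculation located a saddle point 14.7 kcal/mol above the start. The path began from a single starting conformer.

A: The guess of 7.5 kcal/mol for the barrier lay 7.2 kcal/mol too low. Counted from the start, the final form is 3.1 kcal/mol higher. That leaves 11.6 kcal/mol for the reverse step.

B: The potential was built to copy ωB97M-V/def2-TZVPD.

A: How far do the rings turn?

B: The twist of one ring against the other reads 1° in the transition state, against about 65° in the form it leaves and about 55° in the form it reaches. For the twist at the start the guess, 65°, equals what was computed. The torsion C1-N10-C2-C5 measures -178° in the transition state.

A: Which contacts stand out at the passage?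

B: Where C1 passes C9, H8···H9 closes to 1.66 Å in the transition state. On the edge where C7 faces C5, the closest contact at the saddle point is H7···C4 at 2.15 Å.

A: Does the moving bond itself respond?

B: N10-C2 is 1.42 Å in the form it leaves, 1.42 Å in the transition structure and 1.41 Å in the form it reaches. The angle C7-N10-C2 reads 124° in the transition structure, against 127° in the form it leaves and 125° in the form it reaches. A second flat form, C1 beside C5, was left out.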